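Bonds to sort out in `C[c:4]1[n:2][n:5](C2CCCC2)[c:6](=O)[o:1]1>>C[C:4]#[N+:2][N-:5]C1CCCC1.O=[C:6]=[O:1]`: C4-O1 and N5-C6 have to break, and C4-N2 and C6-O1 have to change order.

As drawn, from left to right, this step is a loss of carbon dioxide from a 1,3,4-oxadiazol-2(3H)-one to a nitrile imine.

Note to self: no two atoms end up bonded that were apart in the reactant, so the job is two cuts in one ring plus a rewriting of what remains. The reactant `C[c:4]1[n:2][n:5](C2CCCC2)[c:6](=O)[o:1]1` is built on a five-membered ring with one oxygen, two nitrogens and two carbons. Going round it: O1, C4, N2, N5, C6, and back to O1. C4 carries the methyl group and is drawn with a double bond to N2. N2 carries nothing beyond its two ring neighbours. N5 sits between N2 and C6 and carries the cyclopentyl group. C6 is the carbonyl carbon, with an exocyclic oxygen on a double bond and ring bonds to N5 and O1. C4-O1 breaks on one side of O1 and N5-C6 breaks on the far side of C6, so C6, O1 and the carbonyl oxygen leave as one fragment.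

That fragment is the carbon dioxide `O=[C:6]=[O:1]`: C6-O1 rises to a double bond, and C6 now bears two double bonds to oxygen. The other product `C[C:4]#[N+:2][N-:5]C1CCCC1` is an open chain apart from its cyclopentyl group: C4-N2 rises to a triple bond, N2 bears a formal positive charge and N5 a formal negative charge. N2-N5 is drawn as a single bond in both structures. The methyl group on C4 and the cyclopentyl group on N5 are the same on both sides of the arrow.

Barriers from the reactant at its lowest located minimum, in electronic energy, in the gas phase, on geometries optimised at B3LYP-D3(BJ)/def2-SVP. At B3LYP-D3(BJ)/def2-SVP this step's barrier is 55.4 kcal/mol, at ωB97M-V/def2-TZVP 60.5 kcal/mol: a move by +5.1 kcal/mol. That move has a median of +5.6 kcal/mol in its class (54 steps computed alike) and runs from +5.1 kcal/mol to +6.7 kcal/mol in eight of ten: this step lies at the lower edge of that span. The barrier at B3LYP-D3(BJ)/def2-SVP with the class's median added came within 1.1 kcal/mol of the barrier at ωB97M-V/def2-TZVP in eight of ten or more of these steps: allow for as much on a next step of the class. For this step too the sum came within the allowance: 61.0 kcal/mol, 0.5 kcal/mol from its barrier at ωB97M-V/def2-TZVP; without the median added the miss is 5.1 kcal/mol; this step is one of the 54 steps counted.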